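When `C=[N+](C)[N-]C(C)=O` adds across `C#Cc1cccc(Cl)c1`, which end of the alkyne bonds to which end of the chain, and how high is the barrier each way round?

Let us look at the groups on the reacting atoms, since the drawing already tells us a good deal. In `CC(=O)[N-:7][N+:4](C)=[CH2:2]` there is a chain of three atoms. At one end stands the methylene carbon C2, double-bonded to N4. The central N4 carries a methyl group and the formal plus charge. At the other end stands N7, with the formal minus charge and an acetyl group. In `Clc1cccc([C:5]#[CH:1])c1` the triple bond joins C1, which bears a hydrogen, to C5, which bears the chlorophenyl ring.

Each end of the chain needs a new bond to the alkyne, and there are two ways to pair them. On the path with the substituted carbon at carbon, C2-C5 and N7-C1 form: `CC(=O)[N-:7][N+:4](C)=[CH2:2].Clc1cccc([C:5]#[CH:1])c1>>CC(=O)[N:7]1[N:4](C)[CH2:2][C:5](c2cccc(Cl)c2)=[CH:1]1`. On the path with the substituted carbon at nitrogen, C2-C1 and N7-C5 form: `CC(=O)[N-:7][N+:4](C)=[CH2:2].Clc1cccc([C:5]#[CH:1])c1>>CC(=O)[N:7]1[N:4](C)[CH2:2][CH:1]=[C:5]1c1cccc(Cl)c1`. Either product has a five-membered ring. On each path C2-N4 drops to a single bond, and the triple bond between C1 and C5 becomes a double bond.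

Here is what one would expect from the structures. The forecaster reasoned, mistakenly, that C2 would be the more nucleophilic end of the chain, supposing that the electronegative nitrogen end should hold less of the highest occupied orbital; in an azomethine imine like this, the end nitrogen N7 holds more of that orbital and is the nucleophilic end. The forecaster reasoned that the acetyl group would pull further density away from N7. The larger lobe of the alkyne's lowest unoccupied orbital was expected at C1, since the aryl ring should shrink the coefficient at C5. On the mistaken premise about C2, the best orbital match should then pair C2 with C1 and N7 with C5. The forecaster argued that the other pairing would push the chlorophenyl ring against the methyl group on N4, which is probably mistaken, since neither pairing puts those groups on neighbouring atoms. The forecaster expected that the path with the substituted carbon at nitrogen would have the lower barrier.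

The level is ωB97M-V/def2-TZVP//B3LYP-D3(BJ)/def2-SVP in the gas phase, the energies are given in electronic energy and a barrier is counted from the separated molecules, unless something else is named. As to the two barriers, the blind forecast that the substituted carbon at nitrogen path would have the lower barrier does not hold: the barrier in electronic energy above the separated molecules at ωB97M-V/def2-TZVP//B3LYP-D3(BJ)/def2-SVP in the gas phase on the substituted carbon at nitrogen path, 11.9 kcal/mol, and that on the substituted carbon at carbon path, 12.7 kcal/mol, are about the same.

Now let us walk each path to its saddle point, one at a time. For the question of how far each new bond has come, we need a measure: the bond orders are of Wiberg's kind, in the IAO basis, at B3LYP-D3(BJ)/def2-SVP.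

Take the path with the substituted carbon at carbon. Its optimised saddle point has 2.36 Å for C2-C5 and 2.15 Å for N7-C1 at the transition state of the substituted carbon at carbon path. C2-C5 has covered 24% of the way to its product bond order, and N7-C1 has covered 28% of the way to its product bond order. N7-C1 and C2-C5 are about equally far along at the transition state of the substituted carbon at carbon path.

Now put the same questions to the path with the substituted carbon at nitrogen, where the partners have swapped: C2 meets C1 and N7 meets C5. Its saddle point has 2.15 Å for C2-C1 and 2.56 Å for N7-C5 at the transition state of the substituted carbon at nitrogen path. C2-C1 has covered 34% of the way to its product bond order, and N7-C5 has covered 15% of the way to its product bond order. C2-C1 is further along than N7-C5 at the transition state of the substituted carbon at nitrogen path.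

With both saddle points in view, we can return to your question about the heights. In the calculation, the barrier in electronic energy above the separated molecules at ωB97M-V/def2-TZVP//B3LYP-D3(BJ)/def2-SVP in the gas phase of the substituted carbon at carbon path and that of the substituted carbon at nitrogen path lie 0.8 kcal/mol apart, which counts as about the same. The substituted carbon at nitrogen path and the substituted carbon at carbon path lie too close to name a winner. As for where each saddle point lies along its path, the transition state is early in both paths.

What about the far end of each path? The two products are `CC(=O)[N:7]1[CH:1]=[C:5](c2cccc(Cl)c2)[CH2:2][N:4]1C` and `CC(=O)[N:7]1[C:5](c2cccc(Cl)c2)=[CH:1][CH2:2][N:4]1C`. In the first, the aryl-bearing C5 is bonded to C2; in the second, it is bonded to N7. For these two rings, the reaction energy in electronic energy between the separate, relaxed molecules of the two sides at ωB97M-V/def2-TZVP//B3LYP-D3(BJ)/def2-SVP in the gas phase on the substituted carbon at carbon path, -64.2 kcal/mol, is lower than that on the substituted carbon at nitrogen path, -62.3 kcal/mol.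

One further pair of barriers stands beside the ones we have met. The barrier in electronic energy above the separated molecules at B3LYP-D3(BJ)/def2-SVP in the gas phase on the substituted carbon at nitrogen path, 5.4 kcal/mol, is lower than that on the substituted carbon at carbon path, 7.6 kcal/mol.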